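What bonds change when `C[Si](C)(C)C[C@@H:7]1[CH:4]=[CH:6][S:2]1` becomes `C[Si](C)(C)C/[CH:7]=[CH:4]/[CH:6]=[S:2]`, what barrier does the calculation give for this step, and what does that say for a next step of its class?

A trimethylsilylmethyl group sits on C7, which also bears one hydrogen and is bonded to S2 and C4; C4 and C6 each bear one hydrogen, and S2 bears no substituent. As drawn, from left to right, this step is a four-electron ring opening of a 2H-thiete. The reactant is a four-membered ring of S2, C6, C4 and C7, with a double bond between C4 and C6. S2-C7 breaks, and the ring opens. C6-C4 drops to a single bond, C4-C7 rises to a double bond, and S2-C6 rises to a double bond. The new open chain ends in S2, now bonded to C6 alone, and the C4-C7 double bond is drawn trans.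

Barriers from the reactant at its lowest located minimum, in electronic energy, in the gas phase, on geometries optimised at B3LYP-D3(BJ)/def2-SVP. The barrier of this step: 14.1 kcal/mol at B3LYP/def2-SVP; 13.2 kcal/mol at B3LYP-D3(BJ)/def2-SVP; the move, -0.9 kcal/mol. In its class 106 steps are computed alike, median move +0.2 kcal/mol; eight of ten moves range from -0.5 kcal/mol to +0.7 kcal/mol: this step lies under the lower end of that span. A small median move, +0.2 kcal/mol: the allowance is what to mind; the barrier at B3LYP-D3(BJ)/def2-SVP of a next step computed alike is estimated by its barrier at B3LYP/def2-SVP with the class's median added, give or take 0.7 kcal/mol: for eight of ten or more of the counted steps the allowance was enough. Taken as it is, this step's barrier at B3LYP/def2-SVP misses the one at B3LYP-D3(BJ)/def2-SVP by 0.9 kcal/mol; the sum with the median is 14.3 kcal/mol, 1.1 kcal/mol the distance left: outside the allowance; on this step the median added makes the miss larger, not smaller. This step is one of the 106 steps counted.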